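`CC(C)/[CH:4]=[S+:5]/[O-:8].CS(=O)(=O)[C:2](C)=[CH2:6]>>CC(C)[C@H:4]1[S:5][O:8][CH2:6][C@:2]1(C)S(C)(=O)=O`

`CC(C)/[CH:4]=[S+:5]/[O-:8].C[C:2](C=O)=[CH2:6]>>CC(C)[C@@H:4]1[S:5][O:8][CH2:6][C@@:2]1(C)C=O`

The pair shown is made of two reactions of a single class: each time, from left to right as drawn, a 1,3-dipolar cycloaddition of a sulfine (a thiocarbonyl oxide) to an alkene.

The methylsulfonyl member and the formyl member start from the same sulfine: C4 carries an isopropyl group and a hydrogen and is double-bonded to S5, and S5 carries O8, with a formal positive charge on S5 and a formal negative charge on O8. On each left-hand side an alkene stands beside this sulfine, with its methylene end C6 double-bonded to C2 and a methyl group on C2. On each right-hand side stands one uncharged molecule, a ring of five atoms running C4, S5, O8, C6, C2. The right-hand side has two bonds that the left-hand side lacks: C4-C2 and O8-C6 form. C4-S5 drops to a single bond. C2-C6 drops to a single bond. The one group that differs is the second substituent on C2: a methylsulfonyl group, joined through its sulfur, in the methylsulfonyl member, and a formyl group, joined through its carbon, in the formyl member. On the left-hand side this group sits on the alkene carbon C2. On the right-hand side it sits on the ring carbon C2, now bonded to C4 and C6, and so on both sides directly on an atom whose bonds change.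

A reaction energy is, for both members, the difference between the separate, relaxed molecules of the two sides, left-hand side subtracted from right-hand side; the structures of reactants and products were optimised once, at B3LYP-D3(BJ)/def2-SVP, and their harmonic frequencies come from that level too; what is compared throughout is the reaction energy at B3LYP-D3(BJ)/def2-SVP in the gas phase; lower means more negative or less positive, and a lower member is named only where the two differ by more than 1.0 kcal/mol; in the zero-point-corrected energy each molecule's electronic energy is raised by the zero-point energy of its harmonic vibrations.

The methylsulfonyl member has a reaction energy of -47.8 kcal/mol in electronic energy, the formyl member one of -37.3 kcal/mol; the difference comes to 10.5 kcal/mol, and the lower value belongs to the methylsulfonyl member.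

For the reaction energy in the zero-point-corrected energy the calculation returns -42.8 kcal/mol for the methylsulfonyl member and -32.7 kcal/mol for the formyl member; the two differ by 10.1 kcal/mol, with the methylsulfonyl member the lower.

The difference, the formyl member's reaction energy less the methylsulfonyl member's, is what a formal exchange would cost or give: the formyl member's reaction forwards together with the methylsulfonyl member's backwards.

Between electronic energy and the zero-point-corrected energy the shifts in reaction energy are +5.0 kcal/mol for the methylsulfonyl member, +4.6 kcal/mol for the formyl member; the difference reads +10.5 kcal/mol in electronic energy and +10.1 kcal/mol in the zero-point-corrected energy and so changes by 0.4 kcal/mol.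

In this class, where 495 pairs of 378 reactions are counted, a reaction energy shifts by 4.8 kcal/mol in the median, a difference by 0.2 kcal/mol (sizes only); eight in ten differences change by 0.4 kcal/mol at most; a lower member can be named in electronic energy in 384 pairs: in the zero-point-corrected energy the same member is lower in 364, the other in none, and the call is too close in 20; this pair is one of the pairs counted for the class.

If a pair is a new one of this class, carry the difference in electronic energy over unchanged; eight times out of ten the difference in the zero-point-corrected energy lies within 0.4 kcal/mol of that; in 364 of the 384 ranked pairs the lower member stays the same; one reaction energy alone shifts by 4.8 kcal/mol in the median, at least double the 0.2 kcal/mol of a difference; the accuracy of the harmonic treatment is not what these counts test.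

This pair: a change of 0.4 kcal/mol in the difference, within the 0.4 kcal/mol that covers eight pairs in ten; the methylsulfonyl member stays the lower member, in electronic energy and in the zero-point-corrected energy.

How often such an estimate holds was counted on some computed cases of the class; for further cases it may hold less often.

The def2-SVP basis is too small for the bonds of oxidised sulfur. The electronic reaction energies are better taken from ωB97M-V/def2-TZVP, which on the same geometries gives -34.4 kcal/mol for the methylsulfonyl member and -29.3 kcal/mol for the formyl member.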